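Good, let us start at the reactant end of the path, with both molecules exactly as they are drawn. Here is the reaction, with labels on the reacting atoms: `CC(C)/[CH:4]=[S+:7]/[O-:3].C[C:5]#[C:8]c1ccccn1>>CC(C)[C@H:4]1[S:7][O:3][C:5](C)=[C:8]1c1ccccn1`. As drawn, from left to right, this step is a 1,3-dipolar cycloaddition of a sulfine (a thiocarbonyl oxide) to an alkyne.

Take the left-hand molecule. You have a carbon, C4, that carries an isopropyl group and one hydrogen. C4 is double-bonded to S7. S7 bears the positive formal charge and a single bond to O3, and O3 bears the negative one. So C4, S7 and O3 form a chain of three atoms, and its two ends are C4 and O3. Now the right-hand molecule. C5 and C8 are joined by a triple bond. C5 carries a methyl group, and C8 carries a pyridine ring, attached through the ring carbon next to the nitrogen.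

Now look across the arrow. What has become of these atoms? C4 is joined to C8, and O3 is joined to C5. Count round the new ring: C4, S7, O3, C5, C8. That is a ring of five atoms, and the formal charges are gone. Two bonds form, C4-C8 and O3-C5. C4-S7 drops to a single bond, and C8-C5 drops to a double bond.

That leaves three things open. Where on the path does the transition state lie? How high is it? And do the two new bonds change together, or one after the other?

You need two conventions for everything below. What follows is electronic energy at B3LYP-D3(BJ)/def2-SVP in the gas phase wherever nothing else is named, with each barrier counted from the complex of the two partners. Charges are IAO charges and bond orders are Wiberg bond orders in the IAO basis.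

Look at the two gaps that have to close, between C4 and C8 and between O3 and C5. 1% into the stretch of the path in which the bonds change, the electronic energy at B3LYP-D3(BJ)/def2-SVP in the gas phase stands at 10.1 kcal/mol above the complex of the two partners; C4-C8 is 2.70 Å long (bond order 0.05), O3-C5 is 2.54 Å long (0.06).

Next, the saddle point. Where does it lie? The transition state comes at 38% of the stretch of the path in which the bonds change, and judged by how far the bond changes have come, the transition state is early. What do the same two gaps look like there? 38% into the stretch of the path in which the bonds change, the electronic energy at B3LYP-D3(BJ)/def2-SVP in the gas phase stands at 18.8 kcal/mol above the complex of the two partners; C4-C8 is 2.29 Å long (bond order 0.30), O3-C5 is 2.08 Å long (0.32).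

And how high is it? The calculation gives an 18.8 kcal/mol barrier in electronic energy above the complex of the two partners at B3LYP-D3(BJ)/def2-SVP in the gas phase. Beside it stands a 25.5 kcal/mol barrier in electronic energy above the complex of the two partners at ωB97M-V/def2-TZVP//B3LYP-D3(BJ)/def2-SVP in the gas phase.

Do the two new bonds run together, then? Compare them at the saddle point. At the transition state, C4-C8 and O3-C5 are about equally far along. And where does each reach the middle of its change? C4-C8 is half changed at 51% of the stretch of the path in which the bonds change, and O3-C5 is half changed at 53% of that stretch. How many stages does the path show? The path has a single stage.

Now go on to the last point of the stretch and look at the same two gaps once more. 100% into the stretch of the path in which the bonds change, the electronic energy at B3LYP-D3(BJ)/def2-SVP in the gas phase stands at 34.6 kcal/mol below the complex of the two partners; C4-C8 is 1.60 Å long (bond order 0.95), O3-C5 is 1.39 Å long (1.03). The point at 100% of that stretch is not the path's end: its energy stands 22.7 kcal/mol above the minimum at the product end of the path. The calculation gives a reaction energy of -57.3 kcal/mol in electronic energy between the minima at the two ends of the path at B3LYP-D3(BJ)/def2-SVP in the gas phase. Oxidised sulfur needs a larger basis than def2-SVP. This step's reaction energy is better taken from ωB97M-V/def2-TZVP, which on the same geometries gives -48.6 kcal/mol.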